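`[CH:6]#[N+:9][CH2-:4].CC(=O)N[C:3](C)=[CH2:8]`

Two bonds have to be made here, C6-C3 and C4-C8, and nothing has to be broken outright, though C3-C8 drops to a single bond. The whole change, with the reacting atoms labelled, is `[CH:6]#[N+:9][CH2-:4].CC(=O)N[C:3](C)=[CH2:8]>>CC(=O)N[C@@:3]1(C)[CH:6]=[N:9][CH2:4][CH2:8]1`.

The small partner is `[CH:6]#[N+:9][CH2-:4]`, a chain of three heavy atoms. C6, at one end, carries one hydrogen and is triple-bonded to N9, which bears the formal positive charge. N9 is singly bonded to C4, the other end of the chain, a methylene carbon with the formal negative charge. Hydrogens are all that C6 and C4 carry.

The other partner is `CC(=O)N[C:3](C)=[CH2:8]`. Its carbon-carbon double bond runs between C3 and C8. C8 is a bare methylene end with two hydrogens. C3 carries a methyl group and the nitrogen of an acetamide group, and that nitrogen keeps one hydrogen and its acetyl group. The amide nitrogen and the methyl group therefore both sit directly on a reacting carbon, the same one.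

The product is `CC(=O)N[C@@:3]1(C)[CH:6]=[N:9][CH2:4][CH2:8]1`, a five-membered ring with one nitrogen in it. Going round the ring, the atoms run C3, C6, N9, C4, C8 and back to C3. C6 keeps its one hydrogen and is double-bonded to N9 in the ring, which makes that part an imine. C4 and C8 end up as neighbouring methylene groups. The methyl group and the acetamide group both stay on C3, outside the ring. C3 is bonded to four different groups, and the product is drawn as one mirror form at that centre. The acetamide group comes through as drawn, its carbonyl untouched.

As drawn, this reaction is a 1,3-dipolar cycloaddition of a nitrile ylide to an alkene; a card of that class is counted over 36 such reactions that we have computed ourselves, each with a path that joins its two ends; all of them are computed here along the path that bonds the substituted carbon of the alkene to the nitrile carbon of the dipole, and pair a nitrile ylide with a 1,1-disubstituted alkene or a monosubstituted alkene. The level is ωB97M-V/def2-TZVP//B3LYP-D3(BJ)/def2-SVP in the gas phase, the energies are electronic, and a barrier counts from the separated molecules. The card's barriers have a median of 4.7 kcal/mol; eight of ten lie between 0.2 kcal/mol and 10.2 kcal/mol. The card's test on itself: each member is left out in turn and given the median of the others; the mean absolute error is 3.7 kcal/mol, and 22% of the estimates lie within two kcal/mol. Left out in its turn, this reaction is given 4.6 kcal/mol. Its calculated barrier is 9.2 kcal/mol. Among the card's barriers this one lies inside the span that holds eight of ten. The estimate came out 4.6 kcal/mol too low, a miss larger than the card's mean error of 3.7 kcal/mol. At the saddle point, for C6-C3 the card's middle eight tenths run from 2.39 Å to 2.56 Å, the card's estimate is 2.48 Å, the calculated length 2.48 Å; for C4-C8 the card's middle eight tenths run from 2.36 Å to 2.51 Å, the card's estimate is 2.44 Å, the calculated length 2.31 Å. Judged by how far the bond changes have come, the transition state is early.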